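Both reactions join the same imine, `C/[N:7]=[CH:9]/C1CC1`, to a substituted furan, and both use the two ring carbons next to the furan oxygen. The imine carries a methyl group on N7 and a cyclopropyl group on C9 in each case. For the methoxy member the reaction is drawn as `CO[c:4]1o[cH:2][cH:8][cH:3]1.C/[N:7]=[CH:9]/C1CC1>>CO[C@:4]12O[C@H:2]([CH:8]=[CH:3]1)[N:7](C)[C@H:9]2C1CC1`. Two bonds form, C4-C9 and C2-N7, and the oxygen remains as a bridge between C2 and C4 in the product. C9-N7, C2-C8 and C3-C4 drop to single bonds, and C3-C8 rises to a double bond. At the transition state of each member the reacting atoms form a ring of six atoms, and the shape is exo in both.

One thing differs: the group on C4. The methoxy member starts from `CO[c:4]1[cH:3][cH:8][cH:2]o1`, the ethyl member from `CC[c:4]1[cH:3][cH:8][cH:2]o1`. The varied group therefore stands directly on a reacting atom, the furan carbon that gains the new bond to C9. C2, at the other end of the diene, carries a hydrogen in both furans and gains the new bond to N7.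

Three questions are open. How high is the barrier in each member? What does each of the two new bonds look like at the transition state? Where does each reaction end?

What follows is electronic energy at ωB97M-V/def2-TZVP on geometries from B3LYP-D3(BJ)/def2-SVP in the gas phase, with each barrier counted from the separated molecules, wherever nothing else is named. For the barrier, from the ethyl member to the methoxy member the barrier in electronic energy above the separated molecules at ωB97M-V/def2-TZVP//B3LYP-D3(BJ)/def2-SVP in the gas phase goes up by 1.3 kcal/mol, from 30.1 kcal/mol to 31.4 kcal/mol.

The transition states come next. The bond orders are of Wiberg's kind, in the IAO basis, at B3LYP-D3(BJ)/def2-SVP. C4-C9 is the bond to examine at the carbon bearing the varied group, and C2-N7 is then the bond to examine at the opposite end of the furan. Set side by side, the two members are about the same in the C4-C9 distance, the C2-N7 distance, the share of its change in bond order that C4-C9 has made and the share of its change in bond order that C2-N7 has made, all at the transition state. Along the reaction path, the transition state is central in both members.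

The products differ in the group on C4, and the energy of each step can now be read. The reaction energy in electronic energy between the separate, relaxed molecules of the two sides at ωB97M-V/def2-TZVP//B3LYP-D3(BJ)/def2-SVP in the gas phase for the ethyl member, -2.5 kcal/mol, is higher than that for the methoxy member, -5.2 kcal/mol.

A second pair of barriers closes the comparison: the barrier in electronic energy above the separated molecules at B3LYP-D3(BJ)/def2-SVP in the gas phase for the ethyl member, 27.4 kcal/mol, and that for the methoxy member, 27.7 kcal/mol, are about the same.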